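`N[C:3](N)=[N:8][C@@H:7](O)[NH2:4]`

The ring in which the bonds change holds four atoms at the saddle point, C3, N8, C7 and N4, and the reaction as drawn is `N[C:3](N)=[N:8][C@@H:7](O)[NH2:4]>>N[C:3](N)(/[N:8]=[CH:7]\O)[NH2:4]`. What changes in this step is this: a carbon-nitrogen bond forms, a carbon-nitrogen bond breaks, a carbon-nitrogen single bond becomes a double bond and a carbon-nitrogen double bond becomes a single bond; the class of this step holds steps that start from one molecule, taken from a public data set and computed anew, that share one pattern of such changes with it. The class takes in which changing bonds share an atom and leaves out all else in a structure; in size the members go up to 10 non-hydrogen atoms. The reactant is a neutral guanidine of seven non-hydrogen atoms, with one of its three nitrogens substituted. C3 is the central carbon of the guanidine: it carries two amino groups and a double bond to N8. N8 bears no hydrogen and stands between the two carbons, joined to C7 by a single bond. C7 is a stereocentre with four different attachments: a hydrogen, a hydroxyl group, N8 and the amino nitrogen N4. N4 carries two hydrogens and starts out bonded to C7 alone. In this step the amino group N4 changes carbons: C7-N4 breaks and C3-N4 forms. C3-N8 drops to a single bond, and C7-N8 rises to a double bond. The product is an isomer of the reactant. Its C3 now has four single bonds to nitrogen, three of them to amino groups and one to N8, and its C7 bears a hydrogen, a hydroxyl group and the new double bond to N8. One level throughout, B3LYP-D3(BJ)/def2-SVP, gas phase, geometries and harmonic frequencies included; in this class one molecule passes through the saddle point; each barrier is taken from the minimum at the reactant end of the path. The zero-point energy is the vibrational energy left at absolute zero; the saddle point's share less the starting point's is added to the electronic barrier. -2.1 kcal/mol: that is the correction of this step, whose barrier is 65.7 kcal/mol in electronic energy and 63.6 kcal/mol with zero-point energy. Four in five of 99 counted steps of the class show a correction from -2.5 kcal/mol to -0.8 kcal/mol, median -1.6 kcal/mol; this step's correction lies inside that range. The rule to carry over: electronic barrier less 1.6 kcal/mol gives the barrier with zero-point energy, within 0.9 kcal/mol for at least four in five counted steps. Here: 65.7 kcal/mol less 1.6 kcal/mol leaves 64.1 kcal/mol, against 63.6 kcal/mol computed: 0.5 kcal/mol apart, inside the margin.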